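Student: How far apart do the two computed barriers of this step lie, and what should I allow for on a next step of its kind?

Tutor: Begin with the drawing, `N#[C:2][CH2:7][C:8](=O)[NH:4]O>>O=[C:8]=[CH2:7].N#[C:2][NH:4]O`: the methylene carbon C7 carries a cyano group, whose carbon is C2, and a carbonyl carbon, C8, and C8 is bonded to the nitrogen N4, which bears one hydrogen and a hydroxyl group. A class here gathers steps in which the same bonds change; in this step a carbon-nitrogen bond forms, a carbon-carbon bond breaks, a carbon-nitrogen bond breaks and a carbon-carbon single bond becomes a double bond; its fellow members are steps that start from one molecule, from two public data sets, recomputed here. Of a structure only the changing bonds, and which of them have an atom in common, decide on membership; 10 non-hydrogen atoms is the largest member's size.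

The reactant is a neutral hydroxamic acid with no ring, and its four reacting atoms lie along one chain: C2, C7, C8, N4. The bond N4-C2 forms, joining the two ends of that chain. C7-C2 breaks, and N4-C8 breaks. C7-C8 rises to a double bond. At the saddle point the reacting atoms form a ring of four atoms. One molecule gives two. In ketene, `[CH2:7]=[C:8]=O`, the new double bond links the methylene carbon C7 to C8, which now has only C7 and its oxygen as neighbours. In the other product, `N#[C:2][NH:4]O`, N4 now bears the cyano group in place of the carbonyl carbon.

Counted from the minimum at the reactant end of the path: electronic energies, gas phase, geometries from B3LYP-D3(BJ)/def2-SVP throughout. This step's barrier is 86.9 kcal/mol at B3LYP-D3(BJ)/def2-SVP and 88.4 kcal/mol at ωB97M-V/def2-TZVP: it moves by +1.5 kcal/mol. In its class, 419 steps computed alike, the same change comes to +3.8 kcal/mol in the median and to between +0.7 kcal/mol and +7.7 kcal/mol in eight of ten: this step lies inside that span. Here the allowance outweighs the class's median move, +3.8 kcal/mol; what carries over to a next step computed alike is the barrier at B3LYP-D3(BJ)/def2-SVP plus the class's median, with an allowance of 3.9 kcal/mol, as an estimate of the barrier at ωB97M-V/def2-TZVP: in the class itself that held for eight of ten or more of the steps. This step's own two misses: 1.5 kcal/mol with nothing added, 2.3 kcal/mol with the median added (90.7 kcal/mol against 88.4 kcal/mol); the second is within the allowance; for this one step adding the median widens the miss. This step is one of the 419 steps counted.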